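What the forecaster could see was a drawing: the substrate and the cyclohexanone proline enamine, with named atoms, and the list of bonds that change. What it could not see was any number of the calculation. The drawing: `C(c1c([CH:9]=[O:11])c2ccccc2[nH]1)c1c[nH]c2c1cccc2Cl.[N:7]1([C:3]2CCCC[CH:8]=2)CCC[C@H]1[C:4](=O)[OH:5]>>c1cc2c([nH]cc2Cc2c([C@H:9]([OH:11])[C@@H:8]3/[C:3](CCCC3)=[N+:7]3/CCC[C@H]3[C:4]([O-:5])=O)c3c([nH]2)cccc3)c(c1)Cl`

In kind, the step is an addition of a proline enamine to an aldehyde.

Which bonds change in the drawing? In the product C8 and C9 are joined, so C9-C8 forms. H5 sits on O5 in the reactant and on O11 in the product, so O11-H5 forms and H5-O5 breaks. C3-C8 turns into a single bond, N7-C3 becomes a double bond, and O11-C9 falls to a single bond. The product bears a positive charge on N7 and a negative charge on O5.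

How high should the barrier be? The forecaster reasoned that the indole nitrogen donated through the ring into the formyl group, and that this made the aldehyde a poor electrophile. It argued that addition would cost this conjugation, so the barrier should exceed that of a simple aldehyde. The forecaster thought the reactants would be held by a good contact from the acid to the formyl oxygen, and that this would raise the barrier further.

How far should the bonds have come at the transition state? The poor electrophile should give a somewhat late transition state, with C9-C8 fairly advanced. The forecaster reasoned that O11 would become strongly basic as the carbonyl pyramidalised, so proton transfer should be closely coupled to the new bond. H5 should therefore sit in a short, strong contact, substantially moved toward O11.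

Now the calculation.

Behind both energies and geometries stands OrbMol v2, which is a neural network potential. Gas-phase electronic energy is meant, counted from the two partners' complex.

What separates the two sides of the step? Between them lies a 4.2 kcal/mol reaction energy from one end of the path to the other.

And how high is the climb? The calculation puts the step at a barrier of 20.0 kcal/mol. The blind guess of 16.0 kcal/mol for the barrier lies 4.0 kcal/mol under the calculated value. The barrier is counted from one arrangement and conformer of the partners, and a lower one is not ruled out.

Where do the two carbons stand at the transition state? The product joins them, with C9-C8 at 1.57 Å in the path's last minimum. The optimised saddle point has C9-C8 at 2.14 Å at the transition state. The forecast of 1.95 Å for C9-C8 is 0.19 Å shorter than the calculated value.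

How far have the other bonds changed? Bond orders are Wiberg's, computed with GFN2-xTB. The new carbon-carbon contact carries a bond order of 0.37 for C9-C8 in the transition state. In the enamine part the transition state has a bond order of 1.34 for C3-C8 and a bond order of 1.39 for N7-C3. The formyl and acid groups show a bond order of 1.30 for O11-C9 and a bond order of 1.35 for O5-C4.

That leaves the proton. The reactant holds H5 on O5, with an H5-O5 length of 0.98 Å at the path's reactant end. The product holds it on O11, with an O11-H5 separation of 0.99 Å at the product end of the path. Between these two pictures, the saddle point shows a bond order of 0.53 for O11-H5 at the saddle and a bond order of 0.31 for H5-O5. O11-H5 at the saddle point, 1.12 Å, is shorter than H5-O5, 1.29 Å. The blind guess of 1.20 Å for O11-H5 at the transition state is 0.08 Å longer than the calculated value. The potential stands in for ωB97M-V with def2-TZVPD. The energy of the saddle point was lowered by three tenths of a kcal/mol, to agree with DFT on related steps. The electronic energies include no zero-point energy, and a hydrogen moves in this step.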